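`O=[C:4]=[CH:8]Br.COC(OC)[CH:7]=[O:5]`

Start with what the drawings show. The ketene `O=[C:4]=[CH:8]Br` has bromine on C8, and C4 is its central carbon. The aldehyde carbon C7 carries a hydrogen, the oxygen O5 and one further group. Only that group differs: dimethoxymethyl in `COC([CH:7]=[O:5])OC`, difluoromethyl in `[O:5]=[CH:7]C(F)F`. Its carbon sits next to a reacting atom and takes no new bond itself. The new bonds are C8-C7 and C4-O5. Each product is a four-membered ring, `COC(OC)[C@@H]1OC(=O)[C@H]1Br` and `O=C1O[C@H](C(F)F)[C@H]1Br`. Can a group one atom away from the reacting atoms change the barrier at all, and in which direction?

The forecaster reasoned that the difluoromethyl group would pull electron density strongly from C7 and would lower the energy of the transition state. The dimethoxymethyl group was expected to withdraw less, and its two methoxy groups would get in the way of the approach of the ketene to C7. The forecaster concluded that the difluoromethyl member would have the lower barrier, and it guessed a size for the gap.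

On energies: unless something else is named, an energy here is an electronic energy at ωB97M-V/def2-TZVP on geometries from B3LYP-D3(BJ)/def2-SVP in the gas phase, and a barrier is counted from the separated molecules. The blind forecast that the difluoromethyl member would have the lower barrier does not hold: the barrier in electronic energy above the separated molecules at ωB97M-V/def2-TZVP//B3LYP-D3(BJ)/def2-SVP in the gas phase for the dimethoxymethyl member, 15.8 kcal/mol, is lower than that for the difluoromethyl member, 17.3 kcal/mol. As for the margin, the blind forecast of 2.0 kcal/mol for the gap by which the difluoromethyl member would lie below the other, both barriers taken in electronic energy above the separated molecules at ωB97M-V/def2-TZVP//B3LYP-D3(BJ)/def2-SVP in the gas phase, came out 3.5 kcal/mol too large.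

What separates the two members, counted from one to the other? The barrier in electronic energy above the separated molecules at ωB97M-V/def2-TZVP//B3LYP-D3(BJ)/def2-SVP in the gas phase of the dimethoxymethyl member lies 1.5 kcal/mol below that of the difluoromethyl member. For what follows at the saddle points, by bond order is meant the Wiberg bond order in the IAO basis, by charge the IAO charge, at B3LYP-D3(BJ)/def2-SVP.

Which bond has to be examined at the atom next to the change? C8-C7 forms at C7. In the calculation, C8-C7 at the transition state of the difluoromethyl member, 2.12 Å, is shorter than that bond at the transition state of the dimethoxymethyl member, 2.22 Å. And the other new bond, at the oxygen of the same aldehyde? The optimised structures have it that C4-O5 at the transition state of the dimethoxymethyl member, 1.89 Å, is shorter than that bond at the transition state of the difluoromethyl member, 2.01 Å. How far has the step come at these points? The transition state is early in both members, and at the transition state of the dimethoxymethyl member, C4-O5 and C8-C7 are about equally far along.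

Does the group reach the charge on the reacting oxygen? The charge on O5 at the transition state of the dimethoxymethyl member, -0.41 e, is more positive than that at the transition state of the difluoromethyl member, -0.45 e. And the two carbons of the new C8-C7 bond? The two members are about the same in the charge on C8 and the charge on C7, all at the transition state.

Where does the step end? The reaction energy in electronic energy between the separate, relaxed molecules of the two sides at ωB97M-V/def2-TZVP//B3LYP-D3(BJ)/def2-SVP in the gas phase for the dimethoxymethyl member, -41.3 kcal/mol, is lower than that for the difluoromethyl member, -40.2 kcal/mol. A final check on the barriers: the barrier in electronic energy above the separated molecules at B3LYP-D3(BJ)/def2-SVP in the gas phase for the difluoromethyl member, 13.2 kcal/mol, is higher than that for the dimethoxymethyl member, 11.4 kcal/mol.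

Does the barrier go along with the C8-C7 distance at the transition state in this pair?

In this pair the lower barrier in electronic energy above the separated molecules at ωB97M-V/def2-TZVP//B3LYP-D3(BJ)/def2-SVP in the gas phase goes with the longer C8-C7 distance at the transition state.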